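Take the left side of this scheme, `CC[N+:2](=[CH2:3])[O-:5].COC[N:9]=[CH2:8]>>CC[N:2]1[CH2:3][N:9](COC)[CH2:8][O:5]1`, and look at what sits on the reacting atoms. N2 carries the ethyl group and a formal positive charge, O5 is bonded to N2 and carries a formal negative charge, and C3 is a methylene end, double-bonded to N2. In the second molecule, N9 bears the methoxymethyl group, and C8 is again a methylene end, double-bonded to N9.

What has to happen? C3-N9 forms and O5-C8 forms, while C3-N2 and N9-C8 each drop to a single bond. The product is a ring of five atoms: N2, C3, N9, C8 and O5.

As drawn, from left to right, this step is a 1,3-dipolar cycloaddition of a nitrone to an imine.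

Where do the structures come from? The saddle point and the minima on both sides were optimised at B3LYP-D3(BJ)/def2-SVP, and every other level you meet here is a single point on those structures. At the saddle point the reacting atoms form a ring of five atoms, and the shape is endo.

So two questions are open. How high is the barrier, and how far does that number differ from one level to the next?

For a start, energies are given in electronic energy at B3LYP-D3(BJ)/def2-SVP in the gas phase and a barrier is counted from the separated molecules, unless something else is named. On that footing the calculation gives a barrier of 3.8 kcal/mol at B3LYP-D3(BJ)/def2-SVP in the gas phase, in electronic energy, above the separated molecules. Across the whole step you have a reaction energy of -24.3 kcal/mol at B3LYP-D3(BJ)/def2-SVP in the gas phase, in electronic energy, between the separate, relaxed molecules of the two sides.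

Now the single points, beginning with B3LYP/def2-SVP. On the same structures you find a barrier of 11.0 kcal/mol at B3LYP/def2-SVP//B3LYP-D3(BJ)/def2-SVP in the gas phase, in electronic energy, above the separated molecules. For the step as a whole there is a reaction energy of -17.8 kcal/mol at B3LYP/def2-SVP//B3LYP-D3(BJ)/def2-SVP in the gas phase, in electronic energy, between the separate, relaxed molecules of the two sides. Set against B3LYP-D3(BJ)/def2-SVP, B3LYP/def2-SVP//B3LYP-D3(BJ)/def2-SVP raises the barrier, counted from the separated molecules, by 7.2 kcal/mol; both barriers are in electronic energy in the gas phase.

Which barrier belongs to PBE0-D3(BJ)/def2-TZVP, the next name? You now have a barrier of 6.3 kcal/mol at PBE0-D3(BJ)/def2-TZVP//B3LYP-D3(BJ)/def2-SVP in the gas phase, in electronic energy, above the separated molecules. Beside it stands a reaction energy of -26.6 kcal/mol at PBE0-D3(BJ)/def2-TZVP//B3LYP-D3(BJ)/def2-SVP in the gas phase, in electronic energy, between the separate, relaxed molecules of the two sides. Set against B3LYP-D3(BJ)/def2-SVP, PBE0-D3(BJ)/def2-TZVP//B3LYP-D3(BJ)/def2-SVP raises the barrier, counted from the separated molecules, by 2.5 kcal/mol; both barriers are in electronic energy in the gas phase.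

And M06-2X/def2-TZVP? That single point yields a barrier of 8.3 kcal/mol at M06-2X/def2-TZVP//B3LYP-D3(BJ)/def2-SVP in the gas phase, in electronic energy, above the separated molecules. For the two sides of the step you get a reaction energy of -27.0 kcal/mol at M06-2X/def2-TZVP//B3LYP-D3(BJ)/def2-SVP in the gas phase, in electronic energy, between the separate, relaxed molecules of the two sides. Set against B3LYP-D3(BJ)/def2-SVP, M06-2X/def2-TZVP//B3LYP-D3(BJ)/def2-SVP raises the barrier, counted from the separated molecules, by 4.5 kcal/mol; both barriers are in electronic energy in the gas phase.

Two names remain, ωB97X-D/def2-TZVP and ωB97M-V/def2-TZVP, and you take them in that order. The first brings a barrier of 9.8 kcal/mol at ωB97X-D/def2-TZVP//B3LYP-D3(BJ)/def2-SVP in the gas phase, in electronic energy, above the separated molecules. Its figure for the step is a reaction energy of -24.8 kcal/mol at ωB97X-D/def2-TZVP//B3LYP-D3(BJ)/def2-SVP in the gas phase, in electronic energy, between the separate, relaxed molecules of the two sides. Set against B3LYP-D3(BJ)/def2-SVP, ωB97X-D/def2-TZVP//B3LYP-D3(BJ)/def2-SVP raises the barrier, counted from the separated molecules, by 6.0 kcal/mol; both barriers are in electronic energy in the gas phase.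

What about the last one? Here the saddle point comes out with a barrier of 7.8 kcal/mol at ωB97M-V/def2-TZVP//B3LYP-D3(BJ)/def2-SVP in the gas phase, in electronic energy, above the separated molecules. The step itself carries a reaction energy of -27.3 kcal/mol at ωB97M-V/def2-TZVP//B3LYP-D3(BJ)/def2-SVP in the gas phase, in electronic energy, between the separate, relaxed molecules of the two sides. Set against B3LYP-D3(BJ)/def2-SVP, ωB97M-V/def2-TZVP//B3LYP-D3(BJ)/def2-SVP raises the barrier, counted from the separated molecules, by 4.0 kcal/mol; both barriers are in electronic energy in the gas phase.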